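Question: for the addition of `Br[C:7]#[N+:9][O-:4]` to `C[C:6]1=[CH:3]CCC1=O`, which gives `C[C@@:6]12C(=O)CC[C@@H:3]1[C:7](Br)=[N:9][O:4]2`, follow the path from the reactant end to the product end and say where the transition state lies, how high it is, and in what order the new bonds change.

Two bonds have to be made. C7-C3 forms between the carbon that carries bromine and the ring carbon that carries a hydrogen. O4-C6 forms between the terminal oxygen of the first partner and the ring carbon that carries the methyl group and stands next to the carbonyl carbon. No bond is broken outright in the drawn structures. C7-N9 is drawn triple in the reactant and double in the product. C3-C6 drops to a single bond. The atoms C7, N9, O4, C6 and C3 end up as a new five-membered ring, joined to the cyclopentanone ring along C3-C6, so the product is bicyclic. The reacting atoms also form a ring of five atoms at the transition state.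

Three things are open. Where on the path does the transition state lie? How high is it? Do C7-C3 and O4-C6 change as a pair or one by one?

Two conventions come before any number. For the energies, the level is B3LYP-D3(BJ)/def2-SVP in the gas phase and the energies are given in electronic energy, unless something else is named; a barrier is counted from the complex of the two partners. For the bonds, the bond orders are of Wiberg's kind, in the IAO basis.

The place to look at on the reactant side is the top of the climb, and there the two gaps that have to close between the partners. On the computed path, at 25% of the stretch of the path in which the bonds change the electronic energy at B3LYP-D3(BJ)/def2-SVP in the gas phase is 10.4 kcal/mol above the complex of the two partners, with C7-C3 at 2.22 Å (bond order 0.28), O4-C6 at 2.48 Å (0.15). This is the saddle point itself: the transition state lies at 25% of the stretch of the path in which the bonds change. The height of the step is accordingly a barrier of 10.4 kcal/mol in electronic energy above the complex of the two partners at B3LYP-D3(BJ)/def2-SVP in the gas phase. A single-point energy on the same geometries yields a barrier of 14.2 kcal/mol in electronic energy above the complex of the two partners at ωB97M-V/def2-TZVP//B3LYP-D3(BJ)/def2-SVP in the gas phase.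

What is to be looked at next is the same pair of contacts at the product end, where the new ring is drawn closed, and with them the energy relative to the starting complex. In the calculation, at 99% of the stretch of the path in which the bonds change the electronic energy at B3LYP-D3(BJ)/def2-SVP in the gas phase is 34.0 kcal/mol below the complex of the two partners, with C7-C3 at 1.53 Å (bond order 0.97), O4-C6 at 1.63 Å (0.80).

There remains the question of sequence, which concerns the whole stretch between these two places. Each new bond can be followed by the place at which its own change is halfway done. For the carbon-carbon bond, C7-C3 reaches half of its change at 39% of the stretch of the path in which the bonds change. For the carbon-oxygen bond, O4-C6 reaches half of its change at 59% of that stretch. As to the sequence, along the path C7-C3 changes before O4-C6.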